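`COC[C:3]#[N+:9][N-:1][C:4](OC)=[O:6]`

Start with what sits around the reacting atoms: a methoxymethyl group on C3 at one end of the chain, and on N1 at the other end a carbonyl carbon, C4, that also carries a methoxy group: `COC[C:3]#[N+:9][N-:1][C:4](OC)=[O:6]>>COC[c:3]1[n:9][n:1][c:4](OC)[o:6]1`.

As drawn, from left to right, this step is a ring closure of an N-acyl nitrile imine to a 1,3,4-oxadiazole.

The ring closes through the carbonyl oxygen of the alkoxycarbonyl group on nitrogen, not through that group's alkoxy oxygen.

In the reactant, the open chain runs from C3 through N9 and N1 to C4, and ends at the carbonyl oxygen O6. The drawing puts a formal positive charge on N9 and a formal negative charge on N1. C3 has one substituent, the methylene carbon of the methoxymethyl group, and carries no hydrogen. The new bond is C3-O6, and it joins the two ends of that chain. In the product, C3, N9, N1, C4 and O6 make up a five-membered ring, and the drawing has no formal charges. Written with localised bonds, the ring shows three changes from the chain: C4-O6 drops to a single bond, N1-C4 rises to a double bond, and C3-N9 is a double bond in place of the triple bond of the reactant.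

All barriers rest on electronic energies from B3LYP-D3(BJ)/def2-SVP; each barrier stands above the reactant at its lowest located minimum; no structure was relaxed in a solvent model: each such model acts on the gas-phase geometries as they are.

For this step the calculation gives a barrier of 11.6 kcal/mol in the gas phase and of 12.1 kcal/mol in a conductor-like polarizable continuum model of acetonitrile, a shift of +0.5 kcal/mol with the change of medium.

In the class as counted, 134 steps, the same change of medium shifts the barrier by +1.5 kcal/mol in the median, and by +0.6 kcal/mol to +1.9 kcal/mol in eight of ten; this step, itself counted, lies below that span.

With a further step of the class in view, its barrier in the gas phase plus 1.5 kcal/mol stands for the one in the conductor-like model of acetonitrile; the margin that goes with the estimate is 0.9 kcal/mol, the span's greatest distance from the median; no error of a continuum model is in that margin, only the spread of the shift; the margin of this class is larger than half of its median shift (0.9 kcal/mol against 1.5 kcal/mol): in eight of ten counted steps the barrier shifts the same way, by +0.6 kcal/mol at one end and +1.9 kcal/mol at the other.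

Worked through for this step, 11.6 kcal/mol plus 1.5 kcal/mol equals 13.1 kcal/mol; the barrier computed in the conductor-like model of acetonitrile is 12.1 kcal/mol, so that 1.0 kcal/mol lies between the two, outside the margin; the barrier in the gas phase, left as it is, lies 0.5 kcal/mol from the value computed in the conductor-like model of acetonitrile: nearer than the rule's estimate.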